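Start with what sits where in `O=[C:4]1[CH2:7][C:1](c2ccccc2F)=[C:9](C(F)(F)F)[CH2:2][O:8]1>>O=[C:4]=[O:8].Fc1ccccc1[C:1](=[CH2:7])[C:9](C(F)(F)F)=[CH2:2]`. C1 carries an ortho-fluorophenyl group and C9 a trifluoromethyl group, and these two carbons share the ring double bond. Each has a methylene group beside it: C7 on C1, C2 on C9. C7 is bonded to the carbonyl carbon C4, and C2 to the ring oxygen O8, which is bonded to C4 as well. The reactant is a cyclic ester, a ring of six atoms, five of them carbon and one oxygen.

The step drawn here, read from left to right, is a retro-hetero-Diels-Alder loss of carbon dioxide from a 3,6-dihydro-2-pyranone to a diene.

Two ring bonds break, C7-C4 and C2-O8, one on each side of the ester group. The ester carbon and its two oxygens come away as one molecule, carbon dioxide `O=[C:4]=[O:8]`, in which O8-C4 rises to a double bond and C4 bears two doubly bonded oxygens and no carbon. O8, bonded to two atoms in the reactant, now bears C4 alone. The remaining four carbons make the diene `[CH2:7]=[C:1]([C:9](=[CH2:2])C(F)(F)F)c1ccccc1F`. C7-C1 rises to a double bond, C9-C2 rises to a double bond, and C1-C9 drops to a single bond. C7 and C2 are now the two methylene ends of the diene, and C1 and C9, with their ortho-fluorophenyl and trifluoromethyl groups, are its two inner carbons.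

Both barriers count from the reactant at its lowest located minimum, at B3LYP-D3(BJ)/def2-SVP in the gas phase, with geometries and harmonic frequencies of that level; in this class one molecule passes through the saddle point. The energy that vibrations keep at absolute zero, the zero-point energy, differs between starting point and saddle point: that difference is added to the electronic barrier. The electronic barrier of this step, 40.3 kcal/mol, becomes 37.8 kcal/mol with zero-point energy: the correction amounts to -2.5 kcal/mol. The class is counted over 491 steps: their median correction is -2.5 kcal/mol, and four in five of them fall between -2.8 kcal/mol and -2.1 kcal/mol; the step told here lies inside that range. With only the electronic barrier of a further step in hand: take off 2.5 kcal/mol, keep 0.4 kcal/mol as margin; at least four of five counted steps lay inside. On this step the rule predicts 37.8 kcal/mol, the calculation finds 37.8 kcal/mol, 0.0 kcal/mol away, inside the margin.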